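I start with what the forecaster could see. It had the structures, the bonds that change, the level, the medium and the question. It had no number from the calculation. I begin from the same drawing: `C[N+:5](=[CH2:9])[CH2-:8].COC(=O)CC[C:3]#[CH:4]>>COC(=O)CC[C:3]1=[CH:4][CH2:9][N:5](C)[CH2:8]1`.

As drawn, from left to right, this step is a 1,3-dipolar cycloaddition of an azomethine ylide to an alkyne.

Partner A is `[CH2:9]=[N+:5]([CH2-:8])C`, which bears N5, C8 and C9, and partner B is `[CH:4]#[C:3]CCC(=O)OC`, which bears C3 and C4.

I read the atoms. N5 carries a methyl group and a formal positive charge. C9 is joined to N5 by a double bond. C8 carries a formal negative charge. In partner B, C3 and C4 are the two ends of the triple bond. C4 carries one hydrogen. C3 carries a chain of two methylene groups that ends in the ester group. Two bonds form, C9-C4 and C8-C3, and a ring of five atoms closes. C4-C3 drops to a double bond. C9-N5 drops to a single bond.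

Now the forecaster's reasoning. The forecaster reasoned that an ylide with bare carbon ends should have a very high-lying filled orbital. It reasoned that the ester group sat too remote to lower the empty orbital of the alkyne much. The forecaster thought the barrier should be that of a reactive ylide meeting a plain unactivated multiple bond. The forecaster reasoned that a strongly exothermic step with so nucleophilic a dipole should have an early transition state. The forecaster reasoned that the two ends of the ylide are equivalent, so any difference should arise on the alkyne side. The forecaster expected terminal C4 to be slightly the better electrophilic end. C9-C4 should then be somewhat shorter than C8-C3, which would approach the carbon with the chain.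

I turn to the calculation. I want the saddle point before anything else. The calculation locates one with a single imaginary frequency of 277i cm-1.

Now the energies. Unless the sentence names something else, read every energy as electronic energy at ωB97M-V/def2-TZVP on geometries from B3LYP-D3(BJ)/def2-SVP in the gas phase and every barrier as measured from the separated molecules. The product side brings a reaction energy that comes to -87.0 kcal/mol in electronic energy between the separate, relaxed molecules of the two sides at ωB97M-V/def2-TZVP//B3LYP-D3(BJ)/def2-SVP in the gas phase.

The climb comes next, and I count it in two ways. The path from the complex shows a barrier of 4.1 kcal/mol in electronic energy above the complex of the two partners at ωB97M-V/def2-TZVP//B3LYP-D3(BJ)/def2-SVP in the gas phase. The other count comes to a barrier of -0.7 kcal/mol in electronic energy above the separated molecules at ωB97M-V/def2-TZVP//B3LYP-D3(BJ)/def2-SVP in the gas phase. The blind forecast of 7.0 kcal/mol for the barrier in electronic energy above the separated molecules at ωB97M-V/def2-TZVP//B3LYP-D3(BJ)/def2-SVP in the gas phase turned out 7.7 kcal/mol too high. Counted from the separated molecules this barrier is negative: the two first bind to a complex 4.8 kcal/mol below them, and the saddle point still lies below where they started.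

What does the saddle point cost each molecule? The electronic distortion energy of partner A at B3LYP-D3(BJ)/def2-SVP in the gas phase, 3.9 kcal/mol, is smaller than that of partner B, 7.8 kcal/mol. Against that stands an electronic interaction energy of -16.1 kcal/mol between the two distorted partners at the transition state at B3LYP-D3(BJ)/def2-SVP in the gas phase.

Next I look at the orbitals of the two molecules. The gap from the HOMO of partner B to the LUMO of partner A at B3LYP-D3(BJ)/def2-SVP, 7.3 eV, is larger than the gap from the HOMO of partner A to the LUMO of partner B at B3LYP-D3(BJ)/def2-SVP, 4.3 eV.

I need one convention for electrons and bonds: charges are IAO charges and bond orders are Wiberg bond orders in the IAO basis, at B3LYP-D3(BJ)/def2-SVP. Partner A has given up 0.12 e of charge at the transition state, and partner B has taken up 0.12 e of charge at the transition state.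

I go to the forming bonds. The optimised structure has C9-C4 at 2.50 Å at the transition state. The forecast of 2.22 Å for C9-C4 turned out 0.28 Å too short. The other forming bond comes with C8-C3 at 2.56 Å. The forecast of 2.30 Å for C8-C3 turned out 0.26 Å too short. The path ends with C9-C4 at 1.50 Å at the product end of the path and C8-C3 at 1.51 Å.

How far have the bonds come? The bond order of C9-C4 at the transition state, 0.20, and that of C8-C3, 0.19, are about the same. The bonds already present show a bond order of 1.37 for C9-N5 at the transition state, a bond order of 2.66 for C4-C3 and a bond order of 1.35 for N5-C8. Along the path the bonds change in one stage, and along the path C9-C4 and C8-C3 change together. The two forming bonds have made 18% of their change in bond order on average at the transition state. The blind forecast that the transition state would be early holds: the transition state is early.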